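Take this step, and look at the groups around the reacting atoms: `[CH:4]#[N+:5][CH2-:6].C1CC[C:1](=[O:9])C1>>C1CC[C:1]2(C1)[CH:4]=[N:5][CH2:6][O:9]2`. As drawn, from left to right, this step is a 1,3-dipolar cycloaddition of a nitrile ylide to a carbonyl group. What sits at the ends of the ylide, `[CH:4]#[N+:5][CH2-:6]`? C4 carries one hydrogen and is triple-bonded to N5, which bears the positive charge, while C6 is a methylene end with the negative charge. And the other partner, `C1CC[C:1](=[O:9])C1`? You are looking at cyclopentanone: C1 is the carbonyl carbon, double-bonded to O9 and flanked by two methylene groups of the ring. Now read the right side, `C1CC[C:1]2(C1)[CH:4]=[N:5][CH2:6][O:9]2`. Which bonds are new? C4-C1 forms and C6-O9 forms, closing a ring through C1, C4, N5, C6 and O9. Which bonds are gone? As drawn, none breaks, but C1-O9 drops to a single bond. The triple bond of the ylide appears as a double bond in the product, and you find no formal charges there. The product has two five-membered rings. They share C1, which now bears O9, C4 and the two methylene groups. The comparison is of electronic energies in the gas phase; the two levels differ in how the energy is computed, not in the structures: the geometries are those of B3LYP-D3(BJ)/def2-SVP; by reaction energy is meant the difference between the separate, relaxed molecules of the two sides. This step's reaction energy reads -50.4 kcal/mol at B3LYP-D3(BJ)/def2-SVP and -45.9 kcal/mol at B3LYP-D3(BJ)/def2-TZVP: the reaction energy shifts by +4.5 kcal/mol. In this class, with 51 steps counted, the shift has its median at +4.8 kcal/mol; +3.8 kcal/mol to +7.0 kcal/mol holds eight of ten; among those counted, this step lies inside that span. As to a further step of the class, add 4.8 kcal/mol to the value at B3LYP-D3(BJ)/def2-SVP, and the result estimates that step's reaction energy at B3LYP-D3(BJ)/def2-TZVP; 2.2 kcal/mol is the margin (how far that span reaches from its median); the margin tells how well the one level can stand in for the other in this class, not how accurate either is. This step by the rule: -50.4 kcal/mol plus 4.8 kcal/mol comes to -45.6 kcal/mol; at B3LYP-D3(BJ)/def2-TZVP the calculation gives -45.9 kcal/mol; the difference, 0.3 kcal/mol, is inside the margin. This step's reaction energy is better taken from ωB97M-V/def2-TZVP, which on the same geometries gives -56.3 kcal/mol.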